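`COc1ccc([C:5]#[N+:7][N-:4]C)cc1.CO[C:8]#[CH:6]`

What happens along the path when this nitrile imine meets the alkyne, and how high is the barrier?

Take the ring of five atoms in which the bonds change: C5, N7, N4, C8 and C6. Here is the reaction as drawn, with those labels on the atoms: `COc1ccc([C:5]#[N+:7][N-:4]C)cc1.CO[C:8]#[CH:6]>>COc1ccc(-[c:5]2[n:7][n:4](C)[c:8](OC)[cH:6]2)cc1`. The step drawn here, read from left to right, is a 1,3-dipolar cycloaddition of a nitrile imine to an alkyne.

Let us read the left side slowly. C5 carries a benzene ring that bears a methoxy group, and C5 is joined to N7 by a triple bond. N7 wears the plus sign and is joined to N4, which wears the minus sign and holds a methyl group. That makes a chain of three atoms, with C5 and N4 as its two ends. In the second molecule, C8 and C6 share a triple bond; C8 holds a methoxy group through its oxygen, and C6 holds a hydrogen.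

Now the right side. C5 is bonded to C6 and N4 is bonded to C8, so the chain of three and the pair of carbons close into one ring. Two bonds form: C5-C6 and N4-C8. The benzene ring stays on C5, the methyl group on N4, the methoxy group on C8 and the hydrogen on C6, while N7 carries no substituent. Every atom on the left reappears on the right.

For the numbers below, the setting, unless another is named: electronic energy, B3LYP-D3(BJ)/def2-SVP, the gas phase; a barrier is measured from the complex of the two partners. The charges are IAO charges and the bond orders are of Wiberg's kind, in the IAO basis.

Where does the transition state lie? The transition state is reached at 18% of the stretch of the path in which the bonds change. Look now at C5, C6, N4 and C8: 18% of the way along the stretch of the path in which the bonds change the electronic energy at B3LYP-D3(BJ)/def2-SVP in the gas phase lies 9.6 kcal/mol above the complex of the two partners; C5-C6 measures 2.36 Å (bond order 0.20), N4-C8 measures 2.46 Å (0.16).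

How high is the barrier? The climb comes out as a 9.6 kcal/mol barrier above the complex of the two partners, in electronic energy at B3LYP-D3(BJ)/def2-SVP in the gas phase. Beside it stands an 11.8 kcal/mol barrier above the complex of the two partners, in electronic energy at ωB97M-V/def2-TZVP//B3LYP-D3(BJ)/def2-SVP in the gas phase.

How far have the bonds come at the transition state? Judged by how far the bond changes have come at the transition state, 14% on average (under 40% early, over 60% late), the transition state is early; the per cent of the stretch says where it lies on the way, which is another measure. Along the path the bonds change in one stage.

Turn again to the pairs C5 with C6 and N4 with C8: 100% of the way along the stretch of the path in which the bonds change the electronic energy at B3LYP-D3(BJ)/def2-SVP in the gas phase lies 92.8 kcal/mol below the complex of the two partners; C5-C6 measures 1.47 Å (bond order 1.23), N4-C8 measures 1.44 Å (1.14). From the point at 100% of that stretch the energy has 20.3 kcal/mol yet to fall to the minimum at the product end of the path. The calculation gives a reaction energy of -113.1 kcal/mol between the minima at the two ends of the path, in electronic energy at B3LYP-D3(BJ)/def2-SVP in the gas phase.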